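`CC[C@@H:8]([CH:9]=[CH2:4])[O:6][C:7](C)=[CH2:5]>>CC/[CH:8]=[CH:9]/[CH2:4][CH2:5][C:7](C)=[O:6]`

`C[C:7]([O:6][C@H:8](C#N)[CH:9]=[CH2:4])=[CH2:5]>>C[C:7](=[O:6])[CH2:5][CH2:4]/[CH:9]=[CH:8]/C#N`

The pair shown is made of two reactions of a single class: from left to right as drawn, a Claisen-type [3,3]-sigmatropic rearrangement of an allyl vinyl or allyl aryl ether, sulfide or amine each time.

Both the ethyl member and the cyano member are built on the same six-atom chain, C5, C7, O6, C8, C9, C4, with a methyl group on C7. The left-hand side of each is an ether: O6 joins C7, double-bonded to C5, and C8, which is bonded to C9, double-bonded to C4. The right-hand side of each is an open-chain ketone that also carries a carbon-carbon double bond. C5-C4 forms and O6-C8 breaks. C7-O6 rises to a double bond, and so does C8-C9. C5-C7 drops to a single bond, as does C9-C4. The one changed group is the substituent on C8: an ethyl group in the ethyl member, a cyano group in the cyano member. On the left-hand side it sits on C8, the carbon that holds O6. On the right-hand side it sits on the same carbon, now one end of the C8-C9 double bond.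

Reaction energies are ranked with their signs, the more negative being the lower, and not ranked at 1.0 kcal/mol or less apart; for both members the reaction energy is taken between the reactant and the product, each at its lowest located minimum, right-hand side less left-hand side; the four reaction energies are electronic energies, computed at B3LYP-D3(BJ)/def2-SVP; reactants and products keep their gas-phase structures, and the solvent model is applied to these in a single-point calculation.

The ethyl member has a reaction energy of -19.2 kcal/mol in the gas phase, the cyano member one of -28.2 kcal/mol: the cyano member is lower in reaction energy by 9.0 kcal/mol.

The ethyl member's reaction energy in a conductor-like polarizable continuum model of toluene amounts to -20.2 kcal/mol, the cyano member's to -29.7 kcal/mol: the cyano member is lower in reaction energy by 9.5 kcal/mol.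

The difference, the cyano member's reaction energy less the ethyl member's, is what a formal exchange would cost or give: the cyano member's reaction forwards together with the ethyl member's backwards.

As the medium changes, the ethyl member's reaction energy shifts by -1.0 kcal/mol, the cyano member's by -1.5 kcal/mol; the difference was -9.0 kcal/mol and becomes -9.5 kcal/mol: a change of 0.5 kcal/mol.

Within the class (1,477 counted pairs from 1,515 reactions), a pair's difference changes by a median of 0.3 kcal/mol, against 0.6 kcal/mol for a reaction energy alone, both as sizes; in eight pairs out of ten the change is 0.6 kcal/mol or less; for the 1,083 pairs that can be ranked in the gas phase, the ranking in the conductor-like model of toluene is the same in 1,015, reversed in none and too close to call in 68; this pair is part of that count.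

On a further pair from this class, take the difference as it stands in the gas phase and use that value in the conductor-like model of toluene: eight pairs out of ten stay within 0.6 kcal/mol; in 1,015 of the 1,083 ranked pairs the lower member stays the same; for a single reaction energy the median shift is 0.6 kcal/mol, two times the difference's 0.3 kcal/mol or more; whether the continuum model is right in itself, these counts do not say.

This pair: a change of 0.5 kcal/mol in the difference, within the 0.6 kcal/mol that covers eight pairs in ten; the cyano member stays the lower member, in the gas phase and in the conductor-like model of toluene.

How often such an estimate holds was counted on some computed cases of the class; for further cases it may hold less often.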